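As drawn, the first partner `[CH2:2]=[N:5][CH3:7]` is an imine whose nitrogen N5 carries a terminal methylene carbon C2 on one side, through a double bond, and a methyl carbon C7 on the other. H7 is one of the hydrogens on C7. The second partner `C=[C:6]=[N:8]C` is a cumulated chain: a terminal methylene group, the central carbon C6, and the nitrogen N8, which bears a methyl group of its own. The product `[CH2:7]=[N:5][CH2:2][C:6](=C)[NH:8]C` shows what has to happen. C6-C2 forms and joins the two molecules. N8-H7 forms, and C7-H7 breaks. Within the imine the double bond changes sides: C2-N5 drops to a single bond and C7-N5 rises to a double bond. N8-C6 drops to a single bond, while the terminal methylene group on C6 keeps its double bond. The reacting atoms C2, N5, C7, H7, N8 and C6 close a ring of six atoms at the transition state.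

What would one expect from these structures alone? The forecaster reasoned that C6 and C2 are both electrophilic carbons and that their union should be poorly matched at the outset. It reasoned that N8 is basic and should reach readily for H7. The forecaster argued that the moving hydrogen would push electron density across C7 and N5 onto C2, so that C2 would only then become able to close onto C6. The hydrogen transfer was therefore expected to come ahead of the carbon-carbon bond, and the path was expected to run in two stages through a single saddle point. The saddle point itself should lie about midway. The forecaster mistook the methyl hydrogen, which is aza-allylic, for an unactivated one and so thought that the climb should be costly, while it thought that the cumulated partner is reactive and should temper the cost.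

Two conventions are needed to follow the path: what follows is electronic energy at B3LYP-D3(BJ)/def2-SVP in the gas phase wherever nothing else is named, with each barrier counted from the complex of the two partners, and the bond orders are of Wiberg's kind, in the IAO basis. At the reactant end the things to look at are the gap between the two carbons, the distance from H7 to N8, and the bond that still holds H7: 4% into the stretch of the path in which the bonds change, the electronic energy at B3LYP-D3(BJ)/def2-SVP in the gas phase stands at 17.7 kcal/mol above the complex of the two partners; C6-C2 is 2.44 Å long (bond order 0.07), N8-H7 is 1.94 Å long (0.05), C7-H7 is 1.11 Å long (0.88). The top of the climb comes next, where the calculation gives a 34.7 kcal/mol barrier in electronic energy above the complex of the two partners at B3LYP-D3(BJ)/def2-SVP in the gas phase. Beside it stands a 40.4 kcal/mol barrier in electronic energy above the complex of the two partners at ωB97M-V/def2-TZVP//B3LYP-D3(BJ)/def2-SVP in the gas phase. On the height, the blind forecast of 31.0 kcal/mol for the barrier in electronic energy above the complex of the two partners at B3LYP-D3(BJ)/def2-SVP in the gas phase came out 3.7 kcal/mol too low. On the location of the saddle point, the blind forecast that the transition state would be central holds: judged by how far the bond changes have come, the transition state is central.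

How far has each of the three bonds come there? The calculation finds that at the transition state, C6-C2, N8-H7 and C7-H7 are about equally far along. On the sequence, the blind forecast that N8-H7 would change before C6-C2 along the path stays open: the calculation does not settle it. On the form of the path, the forecast that the path would run in two stages does not hold: the path runs in one stage. The same three distances are worth inspecting once again at the product end, where 97% into the stretch of the path in which the bonds change, the electronic energy at B3LYP-D3(BJ)/def2-SVP in the gas phase stands at -3.6 kcal/mol above the complex of the two partners; C6-C2 is 1.70 Å long (bond order 0.89), N8-H7 is 1.02 Å long (0.86), C7-H7 is 1.94 Å long (0.04).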